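Which bonds have to be made and broken to get from the left side to the right side of `CC(C)C[C:6]#[N+:3][N-:8][C:9](C)=[O:7]>>CC(C)C[c:6]1[o:7][c:9](C)[n:8][n:3]1`?

As drawn, from left to right, this step is a ring closure of an N-acyl nitrile imine to a 1,3,4-oxadiazole.

The bond to make is C6-O7, and the drawing shows no bond breaking outright. Take the left side, `C[C:9](=[O:7])[N-:8][N+:3]#[C:6]CC(C)C`, which is an open chain with no ring in its reacting part. C6 is joined by a triple bond to N3, and N3 bears a formal plus charge. N8 bears a formal minus charge and is joined by a single bond to C9, the carbonyl carbon of an acetyl group, whose oxygen is O7. An isobutyl group sits on C6, and a methyl group sits on C9. Now take the right side, `C[c:9]1[n:8][n:3][c:6](CC(C)C)[o:7]1`, a neutral molecule built around a five-membered ring of two carbons, two nitrogens and one oxygen. The new bond from O7 to C6 is the one that closes this ring, with the oxygen of the former carbonyl group now a ring member. C9-O7 drops to a single bond. N8-C9 rises to a double bond. C6-N3 is drawn triple on the left and double on the right. The formal charges on N3 and N8 are gone from the drawing of the right side.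

A reaction energy here is the product side's energy less the reactant side's, taken between the reactant and the product, each at its lowest located minimum; in this class one molecule becomes another; everything here is at B3LYP-D3(BJ)/def2-SVP in the gas phase, the geometries and harmonic frequencies too; each species counts as an ideal gas at 1 atm, 298.15 K.

The correction of this step is +3.9 kcal/mol: its reaction energy is -30.7 kcal/mol in electronic energy and -26.8 kcal/mol in free energy.

Zero-point energy and thermal enthalpy give +0.8 kcal/mol of the correction, the entropy term +3.1 kcal/mol.

For the 14,077 computed steps of whatever class in which one molecule becomes another, the largest with 26 non-hydrogen atoms, 0.0 kcal/mol is the median correction, and from -1.7 kcal/mol to +2.8 kcal/mol lie four in five; for any such step of a class not counted here the electronic reaction energy stands as the estimate; margin 2.8 kcal/mol.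

The 134 steps counted for this class have their median correction at +3.7 kcal/mol, and four in five of the corrections lie between +3.3 kcal/mol and +4.4 kcal/mol; this step's own correction lies inside that range.

The finer rule puts the reaction energy in free energy of a further step of the class at its electronic reaction energy plus 3.7 kcal/mol, margin 0.7 kcal/mol, as far as that range reaches from the median; a margin here is on the correction alone, not on the reaction energy's own accuracy.

Worked on this step, the rule by the count of molecules keeps -30.7 kcal/mol; computed: -26.8 kcal/mol; 3.9 kcal/mol apart, outside the count's margin of 2.8 kcal/mol.

The class's rule on this step: -30.7 kcal/mol plus 3.7 kcal/mol gives -27.0 kcal/mol, 0.2 kcal/mol from the computed -26.8 kcal/mol, inside the class's margin of 0.7 kcal/mol; the nearer estimate is the class's. On the same geometries the more reliable ωB97M-V/def2-TZVP gives this step an electronic reaction energy of -39.5 kcal/mol.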